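On seeing `[CH2:3]=[CH:1][O:8][CH2:6][C:9](=[CH2:5])C` next to `[CH2:6]=[C:9](C)[CH2:5][CH2:3][CH:1]=[O:8]`, the forecaster thought at once of a shift around a ring of six atoms. The drawn structures show what has to happen. O8 links the vinyl group, C1 and C3, to the methylene C6. C6 sits on C9, which carries a methyl group and a double bond to C5. In the product C3 is tied to C5, C1 has become an aldehyde carbon, and C9 keeps its methyl group. So C3-C5 forms and O8-C6 breaks. C1-O8 rises to a double bond and C6-C9 rises to a double bond. C3-C1 drops to a single bond and C9-C5 drops to a single bond. The six reacting atoms C1, C3, C5, C9, C6 and O8 close a ring at the transition state, and the path in question is the boat.

The forecaster pictured two allyl-type fragments that would hold on to each other only weakly at the top of the path. It reasoned that the carbon-oxygen bond would be stretched a good way while the new carbon-carbon bond would still be long. The forecaster expected the boat to be somewhat more open than a chair, so it guessed the forming distance slightly longer than it otherwise would. On the barrier, the forecaster reasoned that a boat should cost more than a chair through eclipsing along the fragments and poorer overlap between the ends. The forecaster thought that the methyl group on C9 would take a small amount off again, since it should support the developing alkene character at C9 and would touch neither the forming nor the breaking bond. The forecaster judged that making and breaking would both be about midway, so it expected a central transition state.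

Now the calculation, geometry to begin with. The saddle point has the boat ring of six atoms and a single imaginary frequency of 441i cm-1. It shows lengths of 2.39 Å for C3-C5 and 1.95 Å for O8-C6 at the transition state. For scale, the calculation gives O8-C6 at 1.42 Å at the reactant end of the path, and it gives C3-C5 at 1.54 Å at the product end of the path.

How far has each bond come? A word on terms: bond orders are Wiberg bond orders in the IAO basis and charges are IAO charges, at B3LYP-D3(BJ)/def2-SVP. The calculation gives a C3-C5 bond order of 0.31 at the transition state and an O8-C6 bond order of 0.41. Counted as progress, C3-C5 stands at 31% of its change in bond order, and O8-C6 stands at 56% of its change in bond order. So making lags behind breaking, and falls short of the forecaster's guess that both would be about midway. On average the two forming and breaking bonds stand at 44% of their change in bond order. The path runs in one stage.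

What a synthetic chemist wants next is the height of the hill. On the energies: what follows is electronic energy at ωB97X-D/def2-TZVP on geometries from B3LYP-D3(BJ)/def2-SVP in the gas phase wherever nothing else is named, with each barrier counted from the minimum at the reactant end of the path. The calculation gives a 37.2 kcal/mol barrier in electronic energy above the minimum at the reactant end of the path at ωB97X-D/def2-TZVP//B3LYP-D3(BJ)/def2-SVP in the gas phase. For the whole step it gives a reaction energy of -17.0 kcal/mol in electronic energy between the minima at the two ends of the path at ωB97X-D/def2-TZVP//B3LYP-D3(BJ)/def2-SVP in the gas phase.

That leaves the guesses, one at a time. On the new carbon-carbon bond: the blind forecast of 2.30 Å for C3-C5 at the transition state came out 0.09 Å too short, which counts as a hit. On the carbon-oxygen bond: the forecast of 1.93 Å for O8-C6 came out 0.02 Å too short, which counts as a hit. On where the transition state lies along the path: the blind forecast that the transition state would be central holds: the transition state is central. On the height: the blind forecast of 34.5 kcal/mol for the barrier in electronic energy above the minimum at the reactant end of the path at ωB97X-D/def2-TZVP//B3LYP-D3(BJ)/def2-SVP in the gas phase came out 2.7 kcal/mol too low.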